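`CO[C:3]([CH:9]=[CH2:4])=[CH2:1].O=C[C:7](Br)=[CH2:5]>>CO[C:3]1=[CH:9][CH2:4][CH2:5][C@@:7](Br)(C=O)[CH2:1]1`

`C[C:3]([CH:9]=[CH2:4])=[CH2:1].O=C[C:7](Br)=[CH2:5]>>C[C:3]1=[CH:9][CH2:4][CH2:5][C@:7](Br)(C=O)[CH2:1]1`

Each of the two reactions drawn here, read from left to right, is a Diels-Alder reaction.

One swap between the two drawings: the group on C3 is a methoxy group in the methoxy member and a methyl group in the methyl member. That puts an oxygen directly on C3 in the methoxy member and a carbon directly on C3 in the methyl member. All the rest is shared, so I'm writing it once. The diene is a chain of four carbons, C1, C3, C9 and C4, with C3-C1 and C4-C9 drawn as double bonds. Its partner, the dienophile, is the same molecule in both reactions: C5 is a methylene end double-bonded to C7, and C7 carries a bromine and a formyl group. Two bonds form, C4-C5 and C1-C7, and no bond is drawn as breaking. C3-C1, C4-C9 and C5-C7 each drop to a single bond, and C9-C3 rises to a double bond. Note for later: C3 forms no new bond, but it is directly next to C1, which does. Each product is a cyclohexene whose six ring atoms are C1, C3, C9, C4, C5 and C7, with the bromine and the formyl group both on C7.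

Each structure is optimised at B3LYP-D3(BJ)/def2-SVP, and the harmonic frequencies are computed on it at the same level; the two barriers have one kind of zero: the separated molecules; the level B3LYP-D3(BJ)/def2-SVP and the gas phase hold for every barrier here; gaps of 1.0 kcal/mol or less are left uncalled; a free energy here means 298.15 K and an ideal gas at 1 atm for every molecule; the free energy, unlike the electronic energy, counts that two separate molecules give up free motion to reach one saddle point.

In electronic energy, the methoxy member has a barrier of 9.7 kcal/mol and the methyl member one of 9.1 kcal/mol: the two lie 0.6 kcal/mol apart, too close to call.

The barriers in free energy are 24.3 kcal/mol for the methoxy member and 23.1 kcal/mol for the methyl member; between the two lies a gap of 1.2 kcal/mol, the methyl member being the lower.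

The methoxy member's barrier moves by +14.6 kcal/mol from electronic energy to free energy, the methyl member's by +14.0 kcal/mol; the gap between the two, counted as the methyl member's barrier less the methoxy member's, changes from -0.6 kcal/mol to -1.2 kcal/mol, by 0.6 kcal/mol.

Among 3,505 counted pairs that 3,749 reactions of the class form, the median size of a barrier's move is 15.0 kcal/mol, that of a gap's move 0.3 kcal/mol; 0.7 kcal/mol or less holds for eight of ten gaps; among the 2,051 pairs with a called gap in electronic energy the order is the same in free energy for 1,832, the other way round for 1 and too close to call for 218; this pair is one of those counted.

When a further pair of the class is taken up, the estimate of the gap in free energy is the gap in electronic energy, to within 0.7 kcal/mol in eight cases of ten; against a gap's 0.3 kcal/mol, a barrier's own median move is 15.0 kcal/mol: twice as much or more; none of these numbers says how accurate the harmonic treatment is.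

The gap of this pair moves by 0.6 kcal/mol, which lies within the 0.7 kcal/mol of eight in ten; too close to call in electronic energy, the pair's order is called in free energy: the methyl member has the lower barrier.

How often such an estimate holds was counted on some computed cases of the class; for further cases it may hold less often.

The members are compared by their exo transition states, and the endo ones are left out. With the geometries unchanged, a better level, ωB97M-V/def2-TZVP, gives electronic barriers of 18.0 kcal/mol for the methoxy member and 17.0 kcal/mol for the methyl member.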